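`C[Si](C)(C)[C:5]1=[CH:3][C@@H:6]2[O:8][C:7](=O)[C@H:4]1[CH:1]=[CH:10]2`

Look at the drawing before anything else. You have a six-membered carbon ring spanned by a lactone bridge. The ring holds two double bonds, one between C5 and C3, the other between C1 and C10. A trimethylsilyl group sits on C5, and C5 stands right next to C4. C4 is a bridgehead that carries the carbonyl carbon C7, and the other bridgehead, C6, carries the ring oxygen O8.

Here is the step: `C[Si](C)(C)[C:5]1=[CH:3][C@@H:6]2[O:8][C:7](=O)[C@H:4]1[CH:1]=[CH:10]2>>C[Si](C)(C)[c:5]1[cH:3][cH:6][cH:10][cH:1][cH:4]1.O=[C:7]=[O:8]`.

The step drawn here, read from left to right, is a retro-Diels-Alder loss of carbon dioxide from the bicyclic adduct of a 2-pyrone and an alkyne.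

What has to happen? Two bonds break, C4-C7 and C6-O8. The bridge leaves as carbon dioxide, and the six ring carbons remain as a benzene ring bearing the trimethylsilyl group.

What would you expect from these structures alone? The forecaster reasoned that bridged lactones of this kind should give up carbon dioxide readily. It expected the C6-O8 bond to be weaker than a carbon-carbon bond and to lower the barrier. It thought the trimethylsilyl group should have a small effect on the barrier. For the reaction energy, the new aromatic ring and the carbon dioxide should count as the gains. The forecaster reasoned that these gains should outweigh the two bonds lost.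

How high, then, is the climb?

The level is ωB97M-V/def2-TZVP//B3LYP-D3(BJ)/def2-SVP in the gas phase and the energies are given in electronic energy, unless something else is named; a barrier is counted from the reactant at its lowest located minimum.

The calculation arrives at a barrier in electronic energy above the reactant at its lowest located minimum at ωB97M-V/def2-TZVP//B3LYP-D3(BJ)/def2-SVP in the gas phase that comes to 19.2 kcal/mol.

The blind forecast of 27.0 kcal/mol for the barrier in electronic energy above the reactant at its lowest located minimum at ωB97M-V/def2-TZVP//B3LYP-D3(BJ)/def2-SVP in the gas phase lies 7.8 kcal/mol over the calculated value.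

Does that height stay put when you change the level on the same geometries?

With the saddle point and the minima on both sides kept as optimised at B3LYP-D3(BJ)/def2-SVP, the barrier in electronic energy above the reactant at its lowest located minimum in the gas phase comes to 13.9 kcal/mol at B3LYP-D3(BJ)/def2-SVP, 12.6 kcal/mol at B3LYP-D3(BJ)/def2-TZVP, 17.7 kcal/mol at PBE0-D3(BJ)/def2-SVP and 19.2 kcal/mol at ωB97M-V/def2-TZVP.

Now take the level of the geometries themselves as your reference.

From there, going from B3LYP-D3(BJ)/def2-SVP to B3LYP-D3(BJ)/def2-TZVP//B3LYP-D3(BJ)/def2-SVP, in electronic energy in the gas phase, lowers the barrier, counted from the reactant at its lowest located minimum, by 1.3 kcal/mol.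

Going from B3LYP-D3(BJ)/def2-SVP to PBE0-D3(BJ)/def2-SVP//B3LYP-D3(BJ)/def2-SVP, in electronic energy in the gas phase, raises the barrier, counted from the reactant at its lowest located minimum, by 3.8 kcal/mol.

Where does the step lead?

The path has a -44.7 kcal/mol reaction energy in electronic energy between the minima at the two ends of the path at ωB97M-V/def2-TZVP//B3LYP-D3(BJ)/def2-SVP in the gas phase.

The geometries give a -50.7 kcal/mol reaction energy in electronic energy between the minima at the two ends of the path at B3LYP-D3(BJ)/def2-SVP in the gas phase.

The products reach a -41.0 kcal/mol reaction energy in electronic energy between the separate, relaxed molecules of the two sides at ωB97M-V/def2-TZVP//B3LYP-D3(BJ)/def2-SVP in the gas phase.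

The blind forecast of -52.0 kcal/mol for the reaction energy in electronic energy between the separate, relaxed molecules of the two sides at ωB97M-V/def2-TZVP//B3LYP-D3(BJ)/def2-SVP in the gas phase lies 11.0 kcal/mol under the calculated value.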